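`n1[c:3](cn(c(c1Cl)=O)CC1CCCCC1)[Cl:5].c1[c:8]([O-:6])cccc1`

On the substrate, C3 carries the chlorine Cl5. Its ring neighbours are a nitrogen on one side and a carbon bearing hydrogen on the other, in a six-membered ring that also holds a second nitrogen, a carbonyl group and a second chlorine on another ring carbon. The phenoxide carries its formal negative charge on O6, and O6 stands on C8 of a benzene ring. The whole step is drawn as `n1[c:3](cn(c(c1Cl)=O)CC1CCCCC1)[Cl:5].c1[c:8]([O-:6])cccc1>>c1(n[c:3]([O:6][c:8]2ccccc2)cn(CC2CCCCC2)c1=O)Cl.[Cl-:5]`.

Which bonds change as drawn? C3-O6 forms and C3-Cl5 breaks, and Cl5 appears as chloride among the products. The second chlorine and the cyclohexylmethyl group on the ring nitrogen stand on both sides of the arrow. What happens here is an attack by an anion at a halogen-bearing aromatic carbon.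

The open questions concern one saddle point. How high is it? Does the figure change with the kind of energy? Does it change with the place where the count begins?

The height needs a convention. Here, gas-phase electronic energy is meant, measured from the isolated molecules, unless said otherwise. The origin of structures and energies is the neural network potential OrbMol v2. On that footing the step has a barrier of 5.2 kcal/mol above the separate molecules, in electronic energy. The path was followed from a single starting conformer.

What happens with the kind of energy? Free energy is the next kind here, and its soft vibrations get a special treatment: after Grimme, the entropy of each vibration lies between that of a harmonic oscillator and that of a free rotor, the softer the vibration the closer to the rotor, while zero-point energy and enthalpy stay harmonic. The barrier measured from the separated molecules rises by 13.7 kcal/mol as free energy (298 K, 1 atm, low modes treated after Grimme) is used instead of electronic energy. The step then has a barrier of 18.9 kcal/mol above the separate molecules, in free energy.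

From where is the barrier counted: from the two molecules apart, or from the pair they form? For the pair the computation gives a barrier of 27.8 kcal/mol above the two partners' complex, in electronic energy. From the complex of both partners the electronic barrier is 22.6 kcal/mol higher than from the separate molecules. The same saddle point also has a barrier of 28.0 kcal/mol above the complex of the two partners, in free energy.

Where does the step lead? The step has a reaction energy of -27.8 kcal/mol between the path's two minima, the products lying together as one complex (a count from the complex of the reactants, not from the separated molecules), in electronic energy. The potential imitates ωB97M-V/def2-TZVPD. The energy of the saddle point was lowered by three tenths of a kcal/mol, a shift fitted to DFT on like steps.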